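`Clc1ccc([C@@H:2]2[CH:8]=[CH:6][CH2:5][N:9]=[N:1]2)cc1>>Clc1ccc(/[CH:2]=[CH:8]/[CH:6]=[CH2:5])cc1.[N:9]#[N:1]`

`C[C@H:2]1[CH:8]=[CH:6][CH2:5][N:9]=[N:1]1>>C/[CH:2]=[CH:8]/[CH:6]=[CH2:5].[N:9]#[N:1]`

Taken from left to right as drawn, the one reaction is a retro-Diels-Alder loss of dinitrogen from a 3,6-dihydropyridazine to a diene and so is the other.

One group separates the two structures: the 4-chlorophenyl member carries a 4-chlorophenyl group on C2 where the methyl member carries a methyl group. The left-hand side of each reaction is one molecule, a six-membered ring that runs C2, C8, C6, C5, N9, N1 and back to C2, with double bonds at C8-C6 and N9-N1 and a methylene unit at C5. The right-hand side of each holds two molecules: an open-chain diene with the carbon atoms C2, C8, C6 and C5, and dinitrogen, made of N9 and N1. In both members two bonds break, C2-N1 and C5-N9, and no dihydropyridazine ring remains on the right-hand side. C2-C8 and C6-C5 each rise to a double bond, C8-C6 drops to a single bond, and N9-N1 rises to a triple bond. The changed group sits on C2 on both sides, directly on an atom whose bonds change: on the left-hand side C2 is a ring carbon bonded to N1; on the right-hand side C2 is one end of the diene, and C5 is the other.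

The four numbers rest on the structures optimised at B3LYP-D3(BJ)/def2-SVP, on which the harmonic frequencies are computed at the same level; lower means further towards the negative; at 1.0 kcal/mol or less apart, two reaction energies are too close to call; what is compared throughout is the reaction energy at B3LYP-D3(BJ)/def2-SVP in the gas phase; right-hand side less left-hand side, taken between the separate, relaxed molecules of the two sides: that is either member's reaction energy; the zero-point-corrected energy of a molecule is its electronic energy together with what its harmonic vibrations hold at absolute zero.

In electronic energy the 4-chlorophenyl member shows a reaction energy of -37.9 kcal/mol, the methyl member one of -33.0 kcal/mol; the two differ by 4.9 kcal/mol, with the 4-chlorophenyl member the lower.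

Taken in the zero-point-corrected energy, the reaction energy is -42.0 kcal/mol in the 4-chlorophenyl member's case and -37.3 kcal/mol in the methyl member's; the two differ by 4.7 kcal/mol, with the 4-chlorophenyl member the lower.

On paper, the methyl member's reaction forwards and the 4-chlorophenyl member's backwards add up to an exchange, whose energy is the methyl member's reaction energy less the 4-chlorophenyl member's.

The shifts from electronic energy to the zero-point-corrected energy are -4.1 kcal/mol (the 4-chlorophenyl member) and -4.3 kcal/mol (the methyl member); the difference between the two changes by 0.2 kcal/mol, from +4.9 kcal/mol to +4.7 kcal/mol.

In this class, where 315 pairs of 253 reactions are counted, the median shift of a reaction energy is 4.0 kcal/mol in size, the median change of a difference 0.2 kcal/mol; eight in ten differences change by 0.4 kcal/mol or less; for the 240 pairs that can be ranked in electronic energy, the ranking in the zero-point-corrected energy is the same in 230, reversed in none and too close to call in 10; that count includes this pair.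

If the pair is a new one of this class, the difference in electronic energy is kept as the estimate in the zero-point-corrected energy, with 0.4 kcal/mol either way covering eight cases out of ten; the lower member stays the lower in 230 of 240 pairs that can be ranked; single reaction energies are shifted at least twice as much, 4.0 kcal/mol against 0.2 kcal/mol in the median; the counts compare one setting with the other and give no verdict on the harmonic treatment.

Carried over unchanged, this pair's difference would be off by 0.2 kcal/mol, within the 0.4 kcal/mol allowed; the 4-chlorophenyl member stays the lower member, in electronic energy and in the zero-point-corrected energy.

How often such an estimate holds was counted on some computed cases of the class; for further cases it may hold less often.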